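`C[C:2](O)=[O:4].[H]/N=[C:1](\N)[N:9](C)N`

A ring of four reacting atoms, N9, C2, O4 and C1 in that sequence, stands at the saddle point of the step `C[C:2](O)=[O:4].[H]/N=[C:1](\N)[N:9](C)N>>[H]/N=[C:1](\N)[O:4][C:2](C)(O)[N:9](C)N`. The steps of one class all share one pattern of changing bonds between the same elements; in this step a carbon-nitrogen bond forms, a carbon-oxygen bond forms, a carbon-nitrogen bond breaks and a carbon-oxygen double bond becomes a single bond; the members are steps that start from two molecules, taken from a public data set and computed anew. In the steps of one class the same bonds change and the same ones share an atom; the members have at most 10 non-hydrogen atoms. One reactant is acetic acid, in which C2 bears a methyl group, a hydroxyl group and a double bond to O4. The other reactant is a guanidine with C1 as its central carbon: C1 bears an imino group, an amino group and N9. Each of these two carbons has three neighbours as drawn, and one neighbour of each is joined by a double bond, O4 at C2 and the imino nitrogen at C1. N9 carries a methyl group and an amino group beside its bond to C1, and it bears no hydrogen. O4 also bears no hydrogen, and its only neighbour in the acid is C2. Between the two molecules, N9-C2 forms and C1-O4 forms. Within the guanidine, N9-C1 breaks. Within the acid, C2-O4 drops to a single bond. The product is one molecule that holds every atom of both reactants. In it, C2 bears four single bonds, to the methyl group, the hydroxyl group, O4 and N9, and O4 bridges C2 and C1. C1 bears O4 in the position that N9 held in the guanidine. Both barriers count from the separated molecules, at B3LYP-D3(BJ)/def2-SVP, with geometries and harmonic frequencies of that level, as ideal gases at 298.15 K and 1 atm each; in this class two molecules meet at the saddle point. A free energy of activation holds more than the electronic barrier: the changes in zero-point energy and thermal enthalpy, and the entropy change times minus the temperature. The electronic barrier of this step, 38.3 kcal/mol, becomes 54.8 kcal/mol in free energy: the correction amounts to +16.5 kcal/mol. The entropy term alone comes to +16.2 kcal/mol: at the saddle point two molecules move as one unit, and free motion has turned into vibration. The class is counted over 120 steps: their median correction is +14.0 kcal/mol, and four in five of them fall between +11.8 kcal/mol and +15.4 kcal/mol; the step told here lies over that range. With only the electronic barrier of a further step in hand: add 14.0 kcal/mol, keep 2.2 kcal/mol as margin; at least four of five counted steps lay inside. Here: 38.3 kcal/mol plus 14.0 kcal/mol makes 52.3 kcal/mol, against 54.8 kcal/mol computed: 2.5 kcal/mol apart, outside the margin.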